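`C[SiH:5](C)[CH2:8][C:9](C(=O)C(F)(F)F)=[O:7]`

Let me look at the drawing. Silicon Si5 carries a hydrogen and two methyl groups, and it sits on the methylene carbon C8. C8 is joined to the carbonyl carbon C9, which holds O7 and a trifluoroacetyl group.

I write the step down: `C[SiH:5](C)[CH2:8][C:9](C(=O)C(F)(F)F)=[O:7]>>C[SiH:5](C)[O:7][C:9](C(=O)C(F)(F)F)=[CH2:8]`. So Si5-O7 forms and Si5-C8 breaks. C8-C9 rises to a double bond and C9-O7 drops to a single bond. The step drawn here, read from left to right, is a 1,3-shift of a silyl group from carbon to oxygen.

What would one expect from these structures? The forecaster pictured silicon partly bonded to C8 and O7 at the saddle point. The forecaster reasoned that silicon would accept extra coordination, and that the lone pair on O7 would reach it readily. The forecaster judged that a small electrophilic silicon would ease the approach of O7. It thought the trifluoromethyl group would stabilise negative character developing on C8. For the overall change, it argued that the strong silicon-oxygen bond would make the exchange of bonds favourable. It expected conjugation between the new double bond and the remaining carbonyl to add stability.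

I need numbers now. The level is ωB97M-V/def2-TZVP//B3LYP-D3(BJ)/def2-SVP in the gas phase and the energies are given in electronic energy, unless something else is named; a barrier is counted from the reactant at its lowest located minimum.

How high is the saddle point? The calculation gives a 34.3 kcal/mol barrier in electronic energy above the reactant at its lowest located minimum at ωB97M-V/def2-TZVP//B3LYP-D3(BJ)/def2-SVP in the gas phase. The blind forecast of 29.0 kcal/mol for the barrier in electronic energy above the reactant at its lowest located minimum at ωB97M-V/def2-TZVP//B3LYP-D3(BJ)/def2-SVP in the gas phase lies 5.3 kcal/mol under the calculated value.

From where do I count? The reactant end of the path offers another starting point. From there I find a 33.9 kcal/mol barrier in electronic energy above the minimum at the reactant end of the path at ωB97M-V/def2-TZVP//B3LYP-D3(BJ)/def2-SVP in the gas phase.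

What does another method do? Keeping the structures of the saddle point and of the minima on both sides as B3LYP-D3(BJ)/def2-SVP gave them, the barrier in electronic energy above the reactant at its lowest located minimum in the gas phase is 37.9 kcal/mol at B3LYP-D3(BJ)/def2-SVP, 38.1 kcal/mol at M06-2X/6-311+G(d,p), 36.9 kcal/mol at PBE0-D3(BJ)/def2-SVP, 37.1 kcal/mol at ωB97X-D/def2-TZVP and 34.3 kcal/mol at ωB97M-V/def2-TZVP. Now I take each shift on its own. Set against B3LYP-D3(BJ)/def2-SVP, M06-2X/6-311+G(d,p)//B3LYP-D3(BJ)/def2-SVP moves the barrier, counted from the reactant at its lowest located minimum, by 0.2 kcal/mol, which counts as about the same, both in electronic energy in the gas phase. Set against B3LYP-D3(BJ)/def2-SVP, PBE0-D3(BJ)/def2-SVP//B3LYP-D3(BJ)/def2-SVP moves the barrier, counted from the reactant at its lowest located minimum, by 1.0 kcal/mol, which counts as about the same, both in electronic energy in the gas phase. Set against B3LYP-D3(BJ)/def2-SVP, ωB97X-D/def2-TZVP//B3LYP-D3(BJ)/def2-SVP moves the barrier, counted from the reactant at its lowest located minimum, by 0.8 kcal/mol, which counts as about the same, both in electronic energy in the gas phase.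

What does a solvent do to the barrier? Going from the gas phase to a conductor-like polarizable continuum model of acetonitrile at B3LYP-D3(BJ)/def2-SVP, in electronic energy, moves the barrier, counted from the reactant at its lowest located minimum, by 0.1 kcal/mol, which counts as about the same, and going from the gas phase to the SMD (solvation model based on density) continuum model of acetonitrile at B3LYP-D3(BJ)/def2-SVP, in electronic energy, moves the barrier, counted from the reactant at its lowest located minimum, by 0.4 kcal/mol, which counts as about the same. One more pair remains. Going from the gas phase to a conductor-like polarizable continuum model of toluene at B3LYP-D3(BJ)/def2-SVP, in electronic energy, moves the barrier, counted from the reactant at its lowest located minimum, by 0.1 kcal/mol, which counts as about the same, and going from the gas phase to the SMD (solvation model based on density) continuum model of toluene at B3LYP-D3(BJ)/def2-SVP, in electronic energy, moves the barrier, counted from the reactant at its lowest located minimum, by 0.4 kcal/mol, which counts as about the same.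

Where does the step lead? I finish on the reaction energy. The step delivers a reaction energy of -13.2 kcal/mol in electronic energy between the minima at the two ends of the path at ωB97M-V/def2-TZVP//B3LYP-D3(BJ)/def2-SVP in the gas phase. I note a reaction energy of -12.6 kcal/mol in electronic energy between the minima at the two ends of the path at B3LYP-D3(BJ)/def2-SVP in the gas phase. I add a reaction energy of -14.0 kcal/mol in electronic energy between the separate, relaxed molecules of the two sides at ωB97M-V/def2-TZVP//B3LYP-D3(BJ)/def2-SVP in the gas phase. The blind forecast of -17.0 kcal/mol for the reaction energy in electronic energy between the separate, relaxed molecules of the two sides at ωB97M-V/def2-TZVP//B3LYP-D3(BJ)/def2-SVP in the gas phase lies 3.0 kcal/mol under the calculated value.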